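The drawing `C[C@@]1(S(C)(=O)=O)C[C@@H:1]2[N:6]=[N:2][C@H:3]1[CH:5]=[N:8]2>>C[C@@]1(S(C)(=O)=O)C[CH:1]=[N:8][CH:5]=[CH:3]1.[N:2]#[N:6]` shows what sits at the reacting atoms: the bridgeheads C1 and C3 each carry one hydrogen, C1 is bonded to a methylene group, and C3 is bonded to a quaternary carbon that bears a methyl group and a methylsulfonyl group. As drawn, from left to right, this step is a retro-Diels-Alder loss of dinitrogen from the bicyclic adduct of an azine and an alkene. Three bridges of two atoms each join C1 and C3 in the reactant. One bridge is N2-N6, a nitrogen-nitrogen double bond, with N2 on C3 and N6 on C1. Another is N8-C5, a carbon-nitrogen double bond, with C5 on C3 and N8 on C1, and C5 carries one hydrogen. The methylene group and the quaternary carbon make up the third. Two bonds break, C3-N2 and N6-C1, and N2 and N6 leave as dinitrogen, joined by a triple bond. The other product is a six-membered ring with one nitrogen atom. In it C3-C5 rises to a double bond, C1-N8 rises to a double bond, and N8-C5 drops to a single bond. Electronic energies in the gas phase, barriers from the reactant at its lowest located minimum; both levels on geometries from B3LYP-D3(BJ)/def2-SVP. This step's barrier reads 9.7 kcal/mol at B3LYP/def2-SVP and 10.2 kcal/mol at B3LYP-D3(BJ)/def2-SVP, a move by +0.5 kcal/mol. Over 376 steps of the class, computed alike, that change has a median of +0.3 kcal/mol; its middle eight tenths run from +0.1 kcal/mol to +0.6 kcal/mol: this step lies inside that span. In the median the class hardly moves, by +0.3 kcal/mol: what matters is the allowance; take the barrier at B3LYP/def2-SVP of a next step computed alike and add the median of its class; the barrier at B3LYP-D3(BJ)/def2-SVP should lie within 0.3 kcal/mol of that: eight of ten or more of the counted steps lay inside. Two distances for this step: 0.5 kcal/mol between its barriers at B3LYP/def2-SVP and at B3LYP-D3(BJ)/def2-SVP as they stand, 0.2 kcal/mol once the median is added (10.0 kcal/mol): the latter is within the allowance. The 376 steps counted include this step.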